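A: All the forecaster had were the structures, the bonds that change, the level and the medium; it had no number of the calculation. This is the step it was given: `C[C:2](=O)[O:5][N-:9][C:7](=[O:6])[c:3]1ccc(C#N)cc1>>C[C:2](=O)[O-:5].N#Cc1cc[c:3]([N:9]=[C:7]=[O:6])cc1`.

B: What kind of step is that?

A: As drawn, from left to right, this step is a Lossen rearrangement of an O-acyl hydroxamate anion to an isocyanate and a carboxylate ion.

B: Read the drawing for me first. What is attached to what?

A: The anionic nitrogen N9 stands between O5, the oxygen of the acetate part, and the carbonyl carbon C7. C7 carries the ring carbon C3, and the ring has a cyano group para to C3. C3-N9 forms, while C3-C7 and N9-O5 break.

B: And how did the forecaster read that motion?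

A: The forecaster pictured the nitrogen-oxygen bond stretching as the acetate departed. The electron-deficient nitrogen would then be relieved by the aryl carbon moving from C7 onto N9.

B: Did the cyano group enter its reasoning?

A: It did, as a brake. The migrating carbon should carry partial positive character as it bridges C7 and N9. An electron-poor ring should therefore migrate less readily than a plain phenyl, and that should push the climb upward. The good acetate leaving group and the ionic substrate should hold the climb back. The forecaster judged both effects and put a number on the climb.

B: And its picture of the saddle point?

A: The forecaster pictured C3 roughly bridging the two atoms. C3-C7 should be stretched beyond a normal single bond, and C3-N9 should still be long. The nitrogen-oxygen bond was expected to be on its way to cleavage. Breaking should have progressed substantially and the new bond should be only partly formed, so the forecaster concluded that the transition state would be central.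

B: Then let us go through the calculation. What about the new bond?

A: The calculation has a C3-N9 distance of 1.39 Å at the product end of the path, and next a C3-N9 distance of 1.91 Å at the transition state. The forecast of 2.02 Å for C3-N9 came out 0.11 Å too long, which counts as a hit.

B: The bond to the ring's old partner?

A: The path opens with a C3-C7 distance of 1.52 Å at the reactant end of the path and reaches a C3-C7 distance of 1.64 Å at the transition state. The forecast of 1.80 Å for C3-C7 came out 0.16 Å too long.

B: And the third bond?

A: The same two points give an N9-O5 distance of 1.44 Å at the reactant end of the path and an N9-O5 distance of 2.14 Å at the transition state.

B: Distances are one measure. How far has each bond come by its electrons?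

A: First the terms: by bond order is meant the Wiberg bond order in the IAO basis, by charge the IAO charge, at B3LYP-D3(BJ)/ma-def2-SVP (with p functions on hydrogen). Between the two breaking bonds, the bond order of N9-O5 at the transition state, 0.26, is smaller than that of C3-C7, 0.63. C3-N9 stands at 34% of its change in bond order at the transition state, and C3-C7 stands at 36% of its change in bond order. N9-O5 stands at 72% of its change in bond order. The three forming and breaking bonds have made 47% of their change in bond order on average. The blind forecast that the transition state would be central holds: the saddle point is central.

B: Is there a sequence among those bonds?

A: At the transition state, N9-O5 is further along than C3-N9, and at the transition state, N9-O5 is further along than C3-C7. The path has a single stage.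

B: What of the bonds around the carbonyl carbon and the acetate part?

A: The saddle point has a bond order of 1.67 for C7-N9 at the transition state and a bond order of 1.60 for C7-O6, along with a bond order of 1.38 for C2-O5.

B: Where does the charge sit on the two atoms of the bond that is breaking?

A: The leaving oxygen shows a charge of -0.27 e on O5 at the reactant end of the path and then a charge of -0.58 e on O5 at the transition state. The nitrogen shows a charge of -0.38 e on N9 at the reactant end of the path and then a charge of -0.29 e on N9 at the transition state.

B: That leaves the energy. How does the step end, and how high is the climb?

A: What follows is electronic energy at ωB97M-V/def2-TZVP on geometries from B3LYP-D3(BJ)/ma-def2-SVP (with p functions on hydrogen) in a conductor-like polarizable continuum model of water wherever nothing else is named, with each barrier counted from the minimum at the reactant end of the path; the geometries were optimised in that medium too. The step as a whole comes with a reaction energy in electronic energy between the minima at the two ends of the path at ωB97M-V/def2-TZVP//B3LYP-D3(BJ)/ma-def2-SVP (with p functions on hydrogen) in a conductor-like polarizable continuum model of water that comes to -30.2 kcal/mol. The climb comes out as a barrier of 32.5 kcal/mol in electronic energy above the minimum at the reactant end of the path at ωB97M-V/def2-TZVP//B3LYP-D3(BJ)/ma-def2-SVP (with p functions on hydrogen) in a conductor-like polarizable continuum model of water. The blind forecast of 23.0 kcal/mol for the barrier in electronic energy above the minimum at the reactant end of the path at ωB97M-V/def2-TZVP//B3LYP-D3(BJ)/ma-def2-SVP (with p functions on hydrogen) in a conductor-like polarizable continuum model of water came out 9.5 kcal/mol too low.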